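Exam question: follow the reaction `CC(=O)/[CH:2]=[N+:7](/C)[O-:4].CC(=O)OC[C:3]#[C:8]C>>CC(=O)OC[C:3]1=[C:8](C)[O:4][N:7](C)[C@H:2]1C(C)=O` along its path, and state where its transition state lies and how high its barrier is.

Two bonds have to be made, C2-C3 and O4-C8, and no bond is drawn as breaking. C2-C3 forms between the carbon of the carbon-nitrogen double bond and one carbon of the triple bond. O4-C8 closes between the negatively charged oxygen and the other carbon of the triple bond. Two drawn bonds lose order: C2-N7 drops to a single bond, and C3-C8 goes from triple to double. The substituents stay on their atoms. C2 carries a hydrogen and the acetyl group, N7 carries a methyl group and O4, C3 carries the acetoxymethyl group, and C8 carries a methyl group. The product `CC(=O)OC[C:3]1=[C:8](C)[O:4][N:7](C)[C@H:2]1C(C)=O` holds a ring of five atoms, in which N7 is bonded to O4 and to C2, and O4 is bonded to C8. The positive charge drawn on N7 and the negative charge drawn on O4 are absent from it.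

The step drawn here, read from left to right, is a 1,3-dipolar cycloaddition of a nitrone to an alkyne.

Two conventions apply to everything that comes next. The setting, unless another is named: electronic energy, B3LYP-D3(BJ)/def2-SVP, the gas phase, with a barrier measured from the complex of the two partners. The bond orders are of Wiberg's kind, in the IAO basis. The path runs in one stage.

The atoms to watch are C2 and C3, and O4 and C8: once 25% of the stretch of the path in which the bonds change lies behind, the electronic energy at B3LYP-D3(BJ)/def2-SVP in the gas phase has come to 16.5 kcal/mol above the complex of the two partners; C2-C3 measures 2.38 Å (bond order 0.15), O4-C8 measures 2.27 Å (0.16).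

Where does the transition state lie? The transition state lies at 42% of the stretch of the path in which the bonds change. How high is the barrier? The calculation finds a 19.4 kcal/mol barrier above the complex of the two partners, in electronic energy at B3LYP-D3(BJ)/def2-SVP in the gas phase. Beside it stands a 19.9 kcal/mol barrier above the complex of the two partners, in electronic energy at ωB97M-V/def2-TZVP//B3LYP-D3(BJ)/def2-SVP in the gas phase.

How far have the bond changes come at this saddle point? Judged by how far the bond changes have come at the transition state, 33% on average (under 40% early, over 60% late), the transition state is early; the per cent of the stretch says where it lies on the way, which is another measure. There the reacting atoms form a ring of five atoms. The shape is s-trans: the carbonyl group on C2 has its oxygen on the side of its bond to C2 away from the double bond C2-N7.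

Then take C2-C3 and O4-C8 once more: once 98% of the stretch of the path in which the bonds change lies behind, the electronic energy at B3LYP-D3(BJ)/def2-SVP in the gas phase has come to 23.8 kcal/mol below the complex of the two partners; C2-C3 measures 1.57 Å (bond order 0.92), O4-C8 measures 1.45 Å (0.98).

The path goes on beyond the point at 98% of that stretch: the energy there is still 12.9 kcal/mol above the minimum at the product end of the path. The step comes out with a -36.7 kcal/mol reaction energy between the minima at the two ends of the path, in electronic energy at B3LYP-D3(BJ)/def2-SVP in the gas phase.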